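`COC(=O)c1ccc([C:7]2=[C:4](Cl)[C:2](=O)[C:1](=[O:8])[N:5]2C)cc1>>COC(=O)c1ccc(/[C:7]([C:4](Cl)=[C:2]=O)=[N:5]\C)cc1.[C-:1]#[O+:8]`

`C[Si](C)(C)C[C:7]1=[C:4](Cl)[C:2](=[O:6])[C:1](=[O:8])[N:5]1C>>C[Si](C)(C)C/[C:7](=[N:5]\C)[C:4](Cl)=[C:2]=[O:6].[C-:1]#[O+:8]`

The pair shown is made of two reactions of a single class: from left to right as drawn, a loss of carbon monoxide from a pyrrole-2,3-dione to an imidoylketene each time.

In both reactions the left-hand side is one molecule built on a five-membered ring of four carbons and one nitrogen, and the right-hand side is two molecules, an open-chain imidoylketene and carbon monoxide. In the ring, N5 bears a methyl group and is bonded to C7 and to the carbonyl carbon C1. C1 is bonded to a second carbonyl carbon, C2, and C2 to C4, which bears the chlorine. C4 is doubly bonded to C7, which closes the ring. On the right-hand side two bonds are gone, N5-C1 and C1-C2, and the ring is open. No two atoms are bonded there that were unbonded on the left-hand side. C1 and its oxygen O8 now form carbon monoxide, with C1-O8 drawn as a triple bond. N5-C7 rises to a double bond, C4-C7 drops to a single bond, and C2-C4 rises to a double bond, which gives the ketene.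

The one group that differs stands on C7, an atom whose bonds change: on the left-hand side C7 is the ring atom between N5 and C4, and on the right-hand side it is the imine carbon between the same two atoms. In the 4-(methoxycarbonyl)phenyl member, C7 carries a benzene ring through one ring carbon, and the ester group sits para to that carbon. In the (trimethylsilyl)methyl member, C7 carries a methylene carbon, and the trimethylsilyl group sits on that methylene carbon, with silicon two bonds from C7.

Neither the kind of energy nor the medium changes: each number is an electronic reaction energy in the gas phase; at neither level is a structure relaxed again: reactants and products stand as optimised at B3LYP-D3(BJ)/def2-SVP; either member's reaction energy is a difference between the separate, relaxed molecules of the two sides: right-hand side less left-hand side; lower means further towards the negative; at 1.0 kcal/mol or less apart, two reaction energies are too close to call.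

At B3LYP-D3(BJ)/def2-SVP the reaction energy of the 4-(methoxycarbonyl)phenyl member is 46.5 kcal/mol and that of the (trimethylsilyl)methyl member 48.2 kcal/mol; the 4-(methoxycarbonyl)phenyl member's reaction energy is the lower of the two, by 1.7 kcal/mol.

The reaction energies at ωB97M-V/def2-TZVP are 36.0 kcal/mol (the 4-(methoxycarbonyl)phenyl member) and 38.7 kcal/mol (the (trimethylsilyl)methyl member); the difference comes to 2.7 kcal/mol, and the lower value belongs to the 4-(methoxycarbonyl)phenyl member.

On paper, the (trimethylsilyl)methyl member's reaction forwards and the 4-(methoxycarbonyl)phenyl member's backwards add up to an exchange, whose energy is the (trimethylsilyl)methyl member's reaction energy less the 4-(methoxycarbonyl)phenyl member's.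

On going from B3LYP-D3(BJ)/def2-SVP to ωB97M-V/def2-TZVP the reaction energy of the 4-(methoxycarbonyl)phenyl member shifts by -10.5 kcal/mol, the one of the (trimethylsilyl)methyl member by -9.5 kcal/mol; with its sign, the difference is +1.7 kcal/mol before and +2.7 kcal/mol after the change, 1.0 kcal/mol apart.

Within the class (202 counted pairs from 139 reactions), this change of level shifts a reaction energy by 10.6 kcal/mol and the difference within a pair by 0.4 kcal/mol, median sizes; in eight pairs out of ten the difference changes by at most 0.9 kcal/mol; a lower member can be named at B3LYP-D3(BJ)/def2-SVP in 150 pairs: at ωB97M-V/def2-TZVP the same member is lower in 135, the other in none, and the call is too close in 15; this pair was itself counted.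

On a further pair from this class, the difference at ωB97M-V/def2-TZVP can be put equal to the one at B3LYP-D3(BJ)/def2-SVP, a rule that is off by 0.9 kcal/mol or less eight times out of ten; in 135 of the 150 ranked pairs the lower member stays the same; for a single reaction energy the median shift is 10.6 kcal/mol, two times the difference's 0.4 kcal/mol or more; what is measured is the change of level, not the error of either level.

The rule, applied to this pair, misses by 1.0 kcal/mol, outside the 0.9 kcal/mol allowed; the 4-(methoxycarbonyl)phenyl member stays the lower member, at B3LYP-D3(BJ)/def2-SVP and at ωB97M-V/def2-TZVP.

How often such an estimate holds was counted on some computed cases of the class; for further cases it may hold less often.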